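`C[CH:8]=[C:5]=O.COc1ccccc1[CH:2]=[O:9]>>COc1ccccc1[C@@H:2]1[C@H:8](C)[C:5](=O)[O:9]1`

`C[CH:8]=[C:5]=O.Fc1cc(F)cc([CH:2]=[O:9])c1>>C[C@H:8]1[C:5](=O)[O:9][C@H:2]1c1cc(F)cc(F)c1`

Taken from left to right as drawn, the one reaction is a [2+2] cycloaddition of a ketene with a carbonyl compound to a beta-lactone and so is the other.

The one change between the two drawings is the group on C2: a 2-methoxyphenyl group in the 2-methoxyphenyl member, a 3,5-difluorophenyl group in the 3,5-difluorophenyl member. On the left-hand side of each reaction stand two separate molecules: the same ketene, with C8 doubly bonded to C5, and an aldehyde, with C2 doubly bonded to O9. On the right-hand side stands one molecule, a ring of four atoms. Read round that ring, the atoms run C2, C8, C5, O9. In both members the right-hand side has two bonds that the left-hand side lacks: C8-C2 forms, and C5-O9 forms. No link between atoms is gone, but C8-C5 drops to a single bond, and C2-O9 drops to a single bond. On both sides the changed group is attached directly to C2, an atom whose bonds change. The methoxy group stands on the ring carbon next to the one carrying C2. Each fluorine is separated from that carbon by one ring carbon.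

The reaction energies compared are electronic ones, for the gas phase; one definition serves both members: right-hand side less left-hand side, taken between the separate, relaxed molecules of the two sides; the same structures, those optimised at B3LYP-D3(BJ)/def2-SVP, are used at both levels; reaction energies are ranked with their signs, the more negative being the lower, and not ranked at 1.0 kcal/mol or less apart.

For the reaction energy at B3LYP-D3(BJ)/def2-SVP the calculation returns -31.9 kcal/mol for the 2-methoxyphenyl member and -30.7 kcal/mol for the 3,5-difluorophenyl member; the two differ by 1.2 kcal/mol, with the 2-methoxyphenyl member the lower.

The 2-methoxyphenyl member's reaction energy at ωB97M-V/def2-TZVP amounts to -34.0 kcal/mol, the 3,5-difluorophenyl member's to -32.5 kcal/mol; the difference comes to 1.5 kcal/mol, and the lower value belongs to the 2-methoxyphenyl member.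

On paper, the 3,5-difluorophenyl member's reaction forwards and the 2-methoxyphenyl member's backwards add up to an exchange, whose energy is the 3,5-difluorophenyl member's reaction energy less the 2-methoxyphenyl member's.

On going from B3LYP-D3(BJ)/def2-SVP to ωB97M-V/def2-TZVP the reaction energy of the 2-methoxyphenyl member shifts by -2.1 kcal/mol, the one of the 3,5-difluorophenyl member by -1.8 kcal/mol; with its sign, the difference is +1.2 kcal/mol before and +1.5 kcal/mol after the change, 0.3 kcal/mol apart.

From 357 reactions of this class 461 pairs were formed and counted: by size, reaction energies shift by 0.8 kcal/mol in the median and differences change by 0.4 kcal/mol; eight in ten differences change by no more than 0.9 kcal/mol; 393 pairs can be ranked at B3LYP-D3(BJ)/def2-SVP, and at ωB97M-V/def2-TZVP the ranking is unchanged in 382, reversed in none and lost, as too close, in 11; this pair is part of that count.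

If the pair is a new one of this class, carry the difference at B3LYP-D3(BJ)/def2-SVP over unchanged; eight times out of ten the difference at ωB97M-V/def2-TZVP lies within 0.9 kcal/mol of that; the ranking is kept in 382 of 393 ranked pairs; the 0.4 kcal/mol of a difference compares with 0.8 kcal/mol for a reaction energy on its own: at least double; whether either level is right in itself, these counts do not say.

For this pair the rule is off by 0.3 kcal/mol, a miss within the 0.9 kcal/mol that covers eight pairs in ten; at B3LYP-D3(BJ)/def2-SVP as at ωB97M-V/def2-TZVP, the lower reaction energy belongs to the 2-methoxyphenyl member.

How often such an estimate holds was counted on some computed cases of the class; for further cases it may hold less often.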